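How high is the barrier for `[CH:1]#[N+:8][NH-:3].C/[CH:7]=[CH:2]/CC#N>>C[C@H:7]1[NH:3][N:8]=[CH:1][C@@H:2]1CC#N`, and how far does that number differ from one level of theory to another?

Let us start with the bonds that have to be made. C1-C2 forms, and N3-C7 forms. These are the two new bonds, and each joins one end of the chain of C1, N8 and N3 to one of the two alkene carbons, C2 and C7. As drawn, no bond breaks outright, but two drawn bonds change their order: C2-C7 drops to a single bond, and C1-N8 drops to a double bond. N8 and N3 carry formal charges in the reactant and none in the product. N3 keeps its hydrogen, C7 keeps its methyl group, and C2 keeps its cyanomethyl group.

As drawn, from left to right, this step is a 1,3-dipolar cycloaddition of a nitrile imine to an alkene.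

Your question needs structures to attach a number to. The saddle point and the minima on both sides were optimised at B3LYP-D3(BJ)/def2-SVP, and at that saddle point the reacting atoms form a ring of five atoms. Every other level here is a single point on those geometries. So let us ask this: how high does the saddle point stand above the separated molecules? How much energy lies between the two sides of the step? And how far do those numbers shift from level to level?

The setting, unless another is named: electronic energy, B3LYP-D3(BJ)/def2-SVP, the gas phase, with a barrier measured from the separated molecules.

Take the level of the geometries to begin with. For the climb to the saddle point, the calculation gives a 4.0 kcal/mol barrier in electronic energy above the separated molecules at B3LYP-D3(BJ)/def2-SVP in the gas phase. Across the whole step, it finds a reaction energy of -63.0 kcal/mol in electronic energy between the separate, relaxed molecules of the two sides at B3LYP-D3(BJ)/def2-SVP in the gas phase.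

Now take M06-2X/6-311+G(d,p), evaluated on the geometries you have just met. This single point yields a 5.9 kcal/mol barrier in electronic energy above the separated molecules at M06-2X/6-311+G(d,p)//B3LYP-D3(BJ)/def2-SVP in the gas phase. For the whole step, we have a reaction energy of -68.7 kcal/mol in electronic energy between the separate, relaxed molecules of the two sides at M06-2X/6-311+G(d,p)//B3LYP-D3(BJ)/def2-SVP in the gas phase. Going from B3LYP-D3(BJ)/def2-SVP to M06-2X/6-311+G(d,p)//B3LYP-D3(BJ)/def2-SVP, in electronic energy in the gas phase, raises the barrier, counted from the separated molecules, by 1.9 kcal/mol.

The remaining level is again a single point on those geometries. The saddle point now comes out with a 9.8 kcal/mol barrier in electronic energy above the separated molecules at ωB97X-D/def2-TZVP//B3LYP-D3(BJ)/def2-SVP in the gas phase. The two sides of the step are separated by a reaction energy of -65.9 kcal/mol in electronic energy between the separate, relaxed molecules of the two sides at ωB97X-D/def2-TZVP//B3LYP-D3(BJ)/def2-SVP in the gas phase. Going from B3LYP-D3(BJ)/def2-SVP to ωB97X-D/def2-TZVP//B3LYP-D3(BJ)/def2-SVP, in electronic energy in the gas phase, raises the barrier, counted from the separated molecules, by 5.8 kcal/mol.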